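`CO[C@H:9]1[CH:7]=[C:2](C=O)[C:8]1=O`

C8-C9 is the one bond that has to break in `CO[C@H:9]1[CH:7]=[C:2](C=O)[C:8]1=O>>CO/[CH:9]=[CH:7]\[C:2](C=O)=[C:8]=O`. As drawn, from left to right, this step is an electrocyclic ring opening of a cyclobutenone to a vinylketene.

What is the reactant? It is a four-membered ring of C9, C7, C2 and C8. C8 is the ketone carbon of the ring, doubly bonded to its oxygen and joined to C2 and C9. C2 and C7 carry the double bond of the ring.

What sits at the reacting atoms? C9 carries a methoxy group and a hydrogen, and it is the one stereocentre of the molecule. C7 carries a hydrogen. C2 carries a formyl group, whose carbon-oxygen double bond stands outside the ring. C8 carries nothing beyond its oxygen.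

What does the loss of that bond leave? The ring is gone, and C9, C7, C2 and C8 now form an open chain, with the methoxy group at the C9 end and the oxygen at the C8 end.

What is new in the product? C7-C9 rises to a double bond, drawn with the methoxy group and C2 cis across it. C9 now bears the methoxy group and a hydrogen, and its stereocentre is gone. C8-C2 rises to a double bond, and C8, still doubly bonded to its oxygen, is now the middle carbon of a ketene, whose other end, C2, bears the formyl group and C7. C2-C7 drops to a single bond, the link between the two new double bonds.

Counted from the reactant at its lowest located minimum: electronic energies, gas phase, geometries from B3LYP-D3(BJ)/def2-SVP throughout.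

At B3LYP/def2-SVP this step's barrier is 29.0 kcal/mol, at B3LYP-D3(BJ)/def2-SVP 28.5 kcal/mol: a move by -0.5 kcal/mol.

The 578 steps of its class computed alike show -0.5 kcal/mol in the median for that change, eight of ten between -1.3 kcal/mol and +0.1 kcal/mol: this step lies inside that span.

A small median move, -0.5 kcal/mol: on a next step of this class computed alike allow for 0.8 kcal/mol around the barrier at B3LYP/def2-SVP with the median added: so near the sum came to the barrier at B3LYP-D3(BJ)/def2-SVP in eight of ten or more of these steps.

Held against this step: the sum, 28.5 kcal/mol, lies 0.0 kcal/mol from the barrier at B3LYP-D3(BJ)/def2-SVP, 28.5 kcal/mol: inside the allowance.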